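`C[NH:6][C@@H:9](C)C#N`

Question: for the shift of H9 from C9 to N6 in `CN[C@@H](C)C#N`, what did a forecast made from the structures alone say about the barrier, the two changing bond lengths and the position of the transition state, and what does the calculation give for each?

The forecaster could see the drawn reaction `C[NH:6][C@@H:9](C)C#N>>C[NH2+:6][C-:9](C)C#N`, the list of bonds that change, the level of theory and the medium. It could see no energy, no optimised geometry and no frequency. The drawing says this much. C9 carries a methyl group, a cyano group, N6 and H9. N6 carries a methyl group and one hydrogen of its own. C9-H9 breaks and N6-H9 forms, and C9 and N6 are joined directly to one another. The reactant is drawn neutral, while the product `C[NH2+:6][C-:9](C)C#N` is drawn with a positive formal charge on N6 and a negative one on C9.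

The forecaster reasoned that H9 would have to bridge two atoms that are direct neighbours. It expected a very acute angle at the migrating hydrogen and poor overlap of the breaking and forming bonds. The forecaster thought that the cyano group would take up some of the negative charge developing on C9. It argued that separating charge with no solvent around should nevertheless be costly, so that the product should lie above the reactant. The forecaster concluded that the transition state would look like the product, with C9-H9 expected to be stretched and N6-H9 expected to be short already. The forecaster assumed that the barrier would consist of the cost of the bridging arrangement and the cost of making the product.

Now the computed path, geometry before energy. The path has a single stage, and the saddle point on it has a single imaginary frequency of 1636i cm-1. The forming bond appears in the optimised saddle point as N6-H9 at 1.16 Å at the transition state, against N6-H9 at 1.03 Å at the product end of the path. The blind forecast of 1.25 Å for N6-H9 at the transition state was 0.09 Å too long, which counts as a hit. The breaking bond starts as C9-H9 at 1.10 Å at the reactant end of the path and is found as C9-H9 at 1.40 Å at the transition state. On this second distance, the forecast of 1.47 Å for C9-H9 was 0.07 Å too long, which counts as a hit.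

How far have the two bonds come at that point? For what comes next, the bond orders are of Wiberg's kind, in the IAO basis and the charges are IAO charges, at B3LYP-D3(BJ)/def2-SVP. The analysis shows N6-H9 with a bond order of 0.51 at the transition state and C9-H9 with a bond order of 0.34. Expressed as progress, the two forming and breaking bonds have made 60% of their change in bond order on average. As to the position of the saddle point, the blind forecast that the transition state would be late holds: this is a late transition state.

The energies remain. By convention, what follows is electronic energy at ωB97M-V/def2-TZVP on geometries from B3LYP-D3(BJ)/def2-SVP in the gas phase wherever nothing else is named, with each barrier counted from the minimum at the reactant end of the path. The product end is reached with a 45.5 kcal/mol reaction energy in electronic energy between the minima at the two ends of the path at ωB97M-V/def2-TZVP//B3LYP-D3(BJ)/def2-SVP in the gas phase. With the saddle point and the minima on both sides kept as optimised at B3LYP-D3(BJ)/def2-SVP, the barrier in electronic energy above the minimum at the reactant end of the path in the gas phase comes to 69.4 kcal/mol at B3LYP-D3(BJ)/def2-SVP, 71.4 kcal/mol at M06-2X/def2-TZVP and 71.6 kcal/mol at ωB97M-V/def2-TZVP. For the height of the climb, the blind forecast of 58.0 kcal/mol for the barrier in electronic energy above the minimum at the reactant end of the path at ωB97M-V/def2-TZVP//B3LYP-D3(BJ)/def2-SVP in the gas phase was 13.6 kcal/mol too low.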